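How high is the barrier of this step, and how far does the number differ from one level of theory to another?

Let us begin with the drawing: `C[CH:3]=[CH2:8].O=[N+]([O-])c1ccc([C:5](=[O:4])[O:1][OH:9])cc1>>C[C@H:3]1[CH2:8][O:9]1.O=[N+]([O-])c1ccc([C:5]([OH:4])=[O:1])cc1`. On the left, C3 carries a methyl group, C8 is a methylene end, and these two carbons share the double bond. In the other molecule, O9 is the outer oxygen of the peroxy group and bears H9. Its neighbour O1 is bonded to C5, the carbon that also holds the carbonyl oxygen O4 and the benzene ring with its nitro group. On the right, O9 stands in a three-membered ring with C3 and C8, and the former H9 stands on O4. Reading the two sides against each other, C8-O9, C3-O9 and H9-O4 form, while O9-O1 and O9-H9 break. C8-C3 drops to a single bond, C5-O4 drops to a single bond, and O1-C5 rises to a double bond. The step drawn here, read from left to right, is an epoxidation of an alkene by a peracid (the Prilezhaev reaction).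

The saddle point and the minima on both sides were optimised at B3LYP-D3(BJ)/def2-SVP, in the gas phase, and each other level is a single point on those geometries. Two questions are open: what does a change of level do to the barrier, and how high is the barrier at each level? Here the level is B3LYP-D3(BJ)/def2-SVP in the gas phase, energies are told in electronic energy and a barrier is measured from the separated molecules, save where something else is named.

What happens at PBE0-D3(BJ)/def2-TZVP? Set against B3LYP-D3(BJ)/def2-SVP, PBE0-D3(BJ)/def2-TZVP//B3LYP-D3(BJ)/def2-SVP raises the barrier, counted from the separated molecules, by 4.2 kcal/mol; both barriers are in electronic energy in the gas phase. And at ωB97X-D/6-311+G(d,p)? Set against B3LYP-D3(BJ)/def2-SVP, ωB97X-D/6-311+G(d,p)//B3LYP-D3(BJ)/def2-SVP raises the barrier, counted from the separated molecules, by 7.5 kcal/mol; both barriers are in electronic energy in the gas phase.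

Now to the heights themselves, level by level: with the saddle point and the minima on both sides kept as optimised at B3LYP-D3(BJ)/def2-SVP, the barrier in electronic energy above the separated molecules in the gas phase comes to 10.5 kcal/mol at B3LYP-D3(BJ)/def2-SVP, 14.7 kcal/mol at PBE0-D3(BJ)/def2-TZVP and 18.0 kcal/mol at ωB97X-D/6-311+G(d,p).

Next come the two ends of the step, which carry a number of their own at each level. The step as a whole comes out with a -49.5 kcal/mol reaction energy at B3LYP-D3(BJ)/def2-SVP in the gas phase, in electronic energy, between the separate, relaxed molecules of the two sides. The next single point gives a -52.4 kcal/mol reaction energy at PBE0-D3(BJ)/def2-TZVP//B3LYP-D3(BJ)/def2-SVP in the gas phase, in electronic energy, between the separate, relaxed molecules of the two sides. The remaining one gives a -53.8 kcal/mol reaction energy at ωB97X-D/6-311+G(d,p)//B3LYP-D3(BJ)/def2-SVP in the gas phase, in electronic energy, between the separate, relaxed molecules of the two sides.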